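On seeing the two structures, the forecaster thought of a group transfer in one closed loop of electrons. The forecaster pictured the aldehyde's bond to hydrogen adding across the two ends of the conjugated unit in the ring.

What do the drawings themselves say? The reaction is `C[C:4]1=[CH:3]C[CH:6]=[N:1]1.C[CH:7]=O>>C[C:7](=O)[CH:6]1C[CH2:3][C:4](C)=[N:1]1`. To name the two molecules, partner A is `C[CH:7]=O`, which bears C7 and H7, and partner B is `C[C:4]1=[CH:3]C[CH:6]=[N:1]1`, which bears N1, C3, C4 and C6. In partner B, C6 is drawn doubly bonded to N1, N1 singly bonded to C4, and C4 doubly bonded to C3. In the product C7 is attached to C6 and the former H7 sits on C3. Three bonds are therefore made or unmade: C6-C7 forms, C3-H7 forms, C7-H7 breaks. In the drawings C6-N1 drops to a single bond, C4-N1 rises to a double bond, C3-C4 drops to a single bond.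

How high should the climb be? The forecaster reasoned that an aldehyde hydrogen without any help must be pulled off while the other molecule is neutral. It reasoned that the nitrogen would help somewhat, since the imine carbon should attract the carbonyl carbon as the hydrogen departs. The forecaster expected the methyl group on C4 to feed the conjugated unit slightly. The step was still expected to be hard.

What should the saddle point look like? The forecaster expected the hydrogen to move ahead of the carbon-carbon bond. The bond from C7 to H7 should then be stretched past its normal length, while the contact between C6 and C7 should still be long. The forecaster concluded that the transition state would lie near the middle of the path.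

Now the geometry as the calculation has it. The aldehyde starts with a C7-H7 distance of 1.12 Å at the reactant end of the path. At the saddle point the calculation gives C3-H7 at 1.43 Å and C6-C7 at 2.14 Å and C7-H7 at 1.37 Å at the transition state. The path closes with a C6-C7 distance of 1.54 Å at the product end of the path and a C3-H7 distance of 1.10 Å.

How far has each bond changed? One convention is needed here: by bond order is meant the Wiberg bond order in the IAO basis, by charge the IAO charge, at B3LYP-D3(BJ)/def2-SVP. For the bond that is given up, C7-H7 has covered 48% of the way to its product bond order at the transition state. For the two that are made, C3-H7 has covered 45% of the way to its product bond order, and C6-C7 has covered 40% of the way to its product bond order. For the hydrogen's two bonds, C7-H7 and C3-H7 are about equally far along at the transition state. The calculation also gives a synchronicity of 0.95 at the transition state, and the path has a single stage.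

What does the climb cost? The convention for the energies comes in here: barriers are counted from the complex of the two partners; unless something else is named they are given in electronic energy, in the gas phase, at M06-2X/def2-TZVP//B3LYP-D3(BJ)/def2-SVP. The calculation gives a barrier of 42.5 kcal/mol in electronic energy above the complex of the two partners at M06-2X/def2-TZVP//B3LYP-D3(BJ)/def2-SVP in the gas phase. The step ends with a reaction energy of -23.9 kcal/mol in electronic energy between the minima at the two ends of the path at M06-2X/def2-TZVP//B3LYP-D3(BJ)/def2-SVP in the gas phase.

Where does the cost sit? Splitting the climb between the two molecules, the 22.1 kcal/mol of electronic energy to distort partner A, the 28.4 kcal/mol of electronic energy to distort partner B and the electronic interaction energy of -19.9 kcal/mol between them add up to the barrier of 30.6 kcal/mol in electronic energy above the separated molecules at B3LYP-D3(BJ)/def2-SVP in the gas phase.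

There remain the verdicts, item by item. On the barrier: the blind forecast of 36.0 kcal/mol for the barrier in electronic energy above the complex of the two partners at M06-2X/def2-TZVP//B3LYP-D3(BJ)/def2-SVP in the gas phase came out 6.5 kcal/mol too low. On the breaking bond: the blind forecast of 1.40 Å for C7-H7 at the transition state came out 0.03 Å too long, which counts as a hit. On the carbon-carbon contact: the forecast of 2.20 Å for C6-C7 came out 0.06 Å too long, which counts as a hit. On the place of the saddle point along the path: the blind forecast that the transition state would be central holds: the transition state is central.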